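`COC(=O)O[C:4](/[CH:2]=[N:5]/C)=[N+:6]=[N-:3]`

The bond to be made is N5-N3, and the bonds to be rewritten are N5-C2, C2-C4 and C4-N6, in the step `COC(=O)O[C:4](/[CH:2]=[N:5]/C)=[N+:6]=[N-:3]>>COC(=O)O[c:4]1[cH:2][n:5](C)[n:3][n:6]1`. As drawn, from left to right, this step is a ring closure of an alpha-diazoimine to a 1,2,3-triazole. On the left stands a single open-chain molecule. Its diazo unit runs from C4 through N6 to the terminal N3, with a formal positive charge on N6 and a formal negative charge on N3. C2 is joined to C4 by a single bond and to the imine nitrogen N5 by a double bond. On the right stands a single molecule as well, a neutral five-membered ring in which the atoms run C4, C2, N5, N3, N6. N5-N3 closes this ring, joining the imine nitrogen to the terminal nitrogen of the diazo unit. It is the one new bond of the drawing, and no connection between two atoms is gone. In a Kekulé drawing of the ring, N5-C2 and C4-N6 drop to single bonds and C2-C4 rises to a double bond. The formal charges on N6 and N3 are absent from the product. Of the reacting atoms, N5 bears a methyl group, C4 bears the methoxycarbonyloxy group, and C2 bears one hydrogen. Throughout this class one molecule becomes another; everything here is at B3LYP-D3(BJ)/def2-SVP in the gas phase, the geometries and harmonic frequencies too; both reaction energies are differences between the reactant and the product, each at its lowest located minimum, product side less reactant side. This step's reaction energy: -31.0 kcal/mol in electronic energy, -28.5 kcal/mol with zero-point energy; the correction is +2.5 kcal/mol. The correction is a change in zero-point energy, the energy that every vibration keeps even at absolute zero: no molecule is gained or lost here, so the correction reflects stiffer or softer vibrations, not more or fewer of them. Whatever the class, over 14,077 computed steps in which one molecule becomes another, the largest with 26 non-hydrogen atoms, the corrections centre on a median of 0.0 kcal/mol, with four in five between -0.9 kcal/mol and +1.8 kcal/mol; a step of an unknown class can go by its electronic reaction energy alone, give or take 1.8 kcal/mol. +2.1 kcal/mol is the median correction of 92 counted steps of this one class; four in five of them lie from +1.8 kcal/mol to +2.5 kcal/mol; this step's own correction lies at the upper end of that range. The finer rule puts the reaction energy with zero-point energy of a further step of the class at its electronic reaction energy plus 2.1 kcal/mol, margin 0.4 kcal/mol, as far as that range reaches from the median; both margins are on the correction between the two kinds of energy, neither on the level's own error. Here the rule by the count of molecules leaves -31.0 kcal/mol as it stands, and the calculation gives -28.5 kcal/mol: a gap of 2.5 kcal/mol, outside that rule's margin of 1.8 kcal/mol. By the class's rule the estimate is -31.0 kcal/mol plus 2.1 kcal/mol, or -28.9 kcal/mol: a gap of 0.4 kcal/mol to the computed -28.5 kcal/mol, inside that rule's margin of 0.4 kcal/mol; on this step the class's rule is the closer of the two.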